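Which bonds change in `CO[C:1]1=[CH:8][C@@H:6]2[C:3](=O)[O:2][C@H:7]1[C:5](C)=[C:4]2C>>CO[c:1]1[cH:8][cH:6][c:4](C)[c:5](C)[cH:7]1.O=[C:3]=[O:2]`, and what does the calculation make of its reaction energy?

Two bonds have to break, C6-C3 and C7-O2, and no bond forms between atoms that were apart on the left. As drawn, from left to right, this step is a retro-Diels-Alder loss of carbon dioxide from the bicyclic adduct of a 2-pyrone and an alkyne. The left side is one molecule, `CO[C:1]1=[CH:8][C@@H:6]2[C:3](=O)[O:2][C@H:7]1[C:5](C)=[C:4]2C`, a bicyclic compound whose two bridgeheads are C6 and C7, each bearing one hydrogen. One bridge between them is a cyclic ester unit: the carbonyl carbon C3 is bonded to C6, and the ester oxygen O2 is bonded to C7. A second bridge consists of C1, which bears a methoxy group, and C8, which bears a hydrogen. The third consists of C4 and C5, each bearing a methyl group. The right side is two molecules. The first, `CO[c:1]1[cH:8][cH:6][c:4](C)[c:5](C)[cH:7]1`, is a benzene ring with a methoxy group on C1 and methyl groups on C4 and C5; its six ring atoms are the two bridgeheads and the four carbons of those two all-carbon bridges. The second, `O=[C:3]=[O:2]`, is carbon dioxide, made up of C3, O2 and the former carbonyl oxygen. O2-C3 rises to a double bond.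

Throughout this class one molecule becomes two; each reaction energy is the difference between the separate, relaxed molecules of the two sides: what the product side has, less what the reactant side has; a single level serves throughout, B3LYP-D3(BJ)/def2-SVP in the gas phase, for geometries and harmonic frequencies too. This step's reaction energy: -42.7 kcal/mol in electronic energy, -45.2 kcal/mol with zero-point energy; the correction is -2.5 kcal/mol. Every vibration keeps some energy even at absolute zero, its zero-point energy; where one molecule splits, some of its vibrations turn into translation and rotation of the two parts, which takes from the product side's zero-point energy. Across all classes, over 8,144 computed steps in which one molecule becomes two (none larger than 24 non-hydrogen atoms), the correction has a median of -3.8 kcal/mol, and four in five lie between -5.0 kcal/mol and -2.4 kcal/mol; without a class to go by, the estimate is the electronic reaction energy less 3.8 kcal/mol, give or take 1.4 kcal/mol. In this one class 367 steps are counted: median correction -2.1 kcal/mol, four fifths of them between -2.4 kcal/mol and -1.6 kcal/mol; the step told here stands under that range. To estimate the reaction energy with zero-point energy of a further step of this class, take 2.1 kcal/mol off its electronic reaction energy and allow 0.5 kcal/mol (how far that range reaches from its median); the two margins come from how far the corrections scatter; the error of the level itself is in neither. This step by the coarser rule: -46.5 kcal/mol, against -45.2 kcal/mol from the calculation, a gap of 1.3 kcal/mol, inside that rule's margin of 1.4 kcal/mol. By the class's median, -42.7 kcal/mol less 2.1 kcal/mol, the estimate for this step is -44.8 kcal/mol: a gap of 0.4 kcal/mol to the computed -45.2 kcal/mol, inside the class's margin of 0.5 kcal/mol; here the class's rule comes nearer; a step beyond the end of the class's range that lies nearer the median can still lie inside the class's margin, which is that range's longer side.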